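The forecaster mistakenly thought the nitrogen-nitrogen double bond in the bicycle would be very weak; the weak bonds are the carbon-nitrogen bonds on either side of it.

The step as drawn is `COC(=O)[C@@H]1[C@@H](N(C)C)[C@H:2]2[CH:1]=[CH:8][C@@H:6]1[N:4]=[N:7]2>>COC(=O)[C@@H]1[C@@H](N(C)C)[CH:2]=[CH:1][CH:8]=[CH:6]1.[N:4]#[N:7]`. As drawn, from left to right, this step is a retro-Diels-Alder loss of dinitrogen from the bicyclic adduct of an azine and an alkene. In the reactant the nitrogen bridge N4-N7 spans the two bridgehead carbons, C2 and C6. A second bridge holds the double bond C1-C8. The third bridge consists of two saturated carbons: the one bonded to C2 bears the dimethylamino group, and the one bonded to C6 bears the ester group. Neither substituent sits on a reacting atom. On the right side of the arrow, C6-N4 and N7-C2 break and N4-N7 leaves as dinitrogen, where it rises to a triple bond. C1-C8 drops to a single bond, while C2-C1 and C6-C8 each rise to a double bond. The carbon ring that remains holds six atoms: C2, C1, C8, C6 and the two saturated carbons.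

Where on the path should the transition state lie? The forecaster reasoned that a triple bond in free dinitrogen and a conjugated diene would give a large driving force. It concluded that the transition state would resemble the reactant and would be early.

How long should the two breaking bonds be at that point? The forecaster judged the influence of the substituents to be secondary. It reasoned that the lone pair of the dimethylamino group would let N7-C2 run a little ahead, so that bond should be the longer one. It expected the ester group beside C6 to leave C6-N4 slightly shorter.

How high should the barrier be? The forecaster guessed a height from extrusions in which a departing diatomic would leave a diene behind.

Now the calculation. Its transition state has a single imaginary frequency of 495i cm-1. What moves in that mode? Of the stretching of the two breaking bonds in the imaginary mode, C6-N4 makes up 54%, and of the stretching of the two breaking bonds in the imaginary mode, N7-C2 makes up 46%.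

Take the bond on the ester side. The reactant has a C6-N4 distance of 1.53 Å at the reactant end of the path, and the transition state has a C6-N4 distance of 1.83 Å at the transition state. The forecast of 2.10 Å for C6-N4 was 0.27 Å too long.

Next comes the bond on the dimethylamino side. The reactant has an N7-C2 distance of 1.52 Å at the reactant end of the path, and the transition state has an N7-C2 distance of 1.80 Å at the transition state. The forecast of 2.20 Å for N7-C2 was 0.40 Å too long. Do the two differ at the saddle point? C6-N4 at the transition state, 1.83 Å, and N7-C2, 1.80 Å, are about the same.

By bond order is meant the Wiberg bond order in the IAO basis, by charge the IAO charge, at B3LYP-D3(BJ)/def2-SVP. With that measure, how much of the two bonds is left? The saddle point has a bond order of 0.59 for C6-N4 at the transition state and a bond order of 0.61 for N7-C2. Measured against the whole path, C6-N4 stands at 35% of its change in bond order, and N7-C2 stands at 34% of its change in bond order. The two breaking bonds have made 35% of their change in bond order on average. The blind forecast that the transition state would be early holds: this is an early transition state.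

Do the two bonds keep time? C6-N4 and N7-C2 are about equally far along at the transition state, with a synchronicity of 0.98 at the transition state. Along the path C6-N4 and N7-C2 change together, and the path has a single stage.

What happens meanwhile to the other bonds of the drawing? The nitrogen bridge shows a bond order of 2.31 for N4-N7 at the transition state. The carbon frame shows a bond order of 1.25 for C6-C8, a bond order of 1.24 for C2-C1 and a bond order of 1.59 for C1-C8.

That leaves the energy. The level is ωB97M-V/def2-TZVP//B3LYP-D3(BJ)/def2-SVP in the gas phase and the energies are given in electronic energy, unless something else is named; a barrier is counted from the minimum at the reactant end of the path. Across the whole step the calculation gives a reaction energy in electronic energy between the minima at the two ends of the path at ωB97M-V/def2-TZVP//B3LYP-D3(BJ)/def2-SVP in the gas phase that comes to -41.4 kcal/mol. The climb to the saddle point comes out as an 8.8 kcal/mol barrier in electronic energy above the minimum at the reactant end of the path at ωB97M-V/def2-TZVP//B3LYP-D3(BJ)/def2-SVP in the gas phase. The blind forecast of 24.0 kcal/mol for the barrier in electronic energy above the minimum at the reactant end of the path at ωB97M-V/def2-TZVP//B3LYP-D3(BJ)/def2-SVP in the gas phase was 15.2 kcal/mol too high.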